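`Clc1ccccc1[N:9]=[N+:1]=[N-:7].O=C1OC[CH:5]=[CH:2]1`

Start with what stays the same in both reactions. You have the same alkene partner, `O=C1[CH:2]=[CH:5]CO1`, a five-membered ring with its carbon-carbon double bond between C2 and C5. C2 sits next to the ring carbonyl carbon, and C5 sits next to the ring methylene. You also have the same chain of three nitrogens, N9, N1 and N7. Written out with atom labels, the 2-chlorophenyl reaction is `Clc1ccccc1[N:9]=[N+:1]=[N-:7].O=C1OC[CH:5]=[CH:2]1>>O=C1OC[C@H:5]2[N:7]=[N:1][N:9](c3ccccc3Cl)[C@@H:2]12`, and the methylsulfonyl reaction is `CS(=O)(=O)[N:9]=[N+:1]=[N-:7].O=C1OC[CH:5]=[CH:2]1>>CS(=O)(=O)[N:9]1[N:1]=[N:7][C@@H:5]2COC(=O)[C@H:2]12`. In each of them N9-C2 forms, N7-C5 forms, and a new five-membered ring closes. C2-C5 drops to a single bond, and so does N9-N1.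

What has been changed? One group, the one on N9. The 2-chlorophenyl group joins N9 through a ring carbon, the methylsulfonyl group through sulfur. Where does that put the change? Directly on an atom that gains a bond, and at one end of the nitrogen chain. N7, at the other end, carries no group at all. So you have two questions. How high is each barrier? And what differs between the two transition states, at the changed end and at the other one?

Let us fix the setting, unless another is named: electronic energy, ωB97M-V/def2-TZVP//B3LYP-D3(BJ)/def2-SVP, the gas phase, with a barrier measured from the separated molecules. Now the barrier. In the calculation, going from the methylsulfonyl member to the 2-chlorophenyl member lowers the barrier in electronic energy above the separated molecules at ωB97M-V/def2-TZVP//B3LYP-D3(BJ)/def2-SVP in the gas phase by 3.8 kcal/mol, from 21.2 kcal/mol to 17.4 kcal/mol.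

Next, look inside each transition state. A word on the terms you will meet now: charges are IAO charges and bond orders are Wiberg bond orders in the IAO basis, at B3LYP-D3(BJ)/def2-SVP. Which bond do you ask about? Take N9-C2, the bond at the changed atom, then N7-C5, the bond at the other end. How far has each come in the two members, and what do the two carbons carry? Here the answer is plain: the two members are about the same in the share of its change in bond order that N9-C2 has made, the share of its change in bond order that N7-C5 has made, the charge on C2 and the charge on C5, all at the transition state.

Now turn to the nitrogens. What sits on N9, the atom that bears the group? At this atom, the charge on N9 at the transition state of the 2-chlorophenyl member, -0.15 e, is more positive than that at the transition state of the methylsulfonyl member, -0.43 e. And what sits on N7, at the other end of the chain? There, the charge on N7 at the transition state of the methylsulfonyl member, -0.13 e, is more positive than that at the transition state of the 2-chlorophenyl member, -0.17 e.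

Where does each step end, once the new ring is closed? For the two products, the reaction energy in electronic energy between the separate, relaxed molecules of the two sides at ωB97M-V/def2-TZVP//B3LYP-D3(BJ)/def2-SVP in the gas phase for the 2-chlorophenyl member, -27.6 kcal/mol, is lower than that for the methylsulfonyl member, -23.9 kcal/mol.

For one last look, take the method that supplied the geometries: the barrier in electronic energy above the separated molecules at B3LYP-D3(BJ)/def2-SVP in the gas phase for the methylsulfonyl member, 12.4 kcal/mol, is higher than that for the 2-chlorophenyl member, 11.3 kcal/mol.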